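Student: What barrier does this step have, and how long is the forming bond at its transition state?

Tutor: Begin with what the forecaster had in front of it. It saw the structures and the bonds that change, and it saw no number from the calculation. The step as drawn is `[C:6](/c1ccc(cc1)F)(C)=[NH+:4]\c1c(C(=O)c2ccccc2OC)c(nn1C)C.[c:8]1([nH:3]cc[cH:5]1)C.c1ccc(OP(=O)([O-])Oc2ccccc2)cc1>>c1c(OC)c(C(=O)c2c(nn(c2[NH:4][C@@:6](c2ccc(cc2)F)([C@H:5]2C=C[NH+:3]=[C:8]2C)C)C)C)ccc1.[O-]P(=O)(Oc1ccccc1)Oc1ccccc1`

In kind, the step is an addition of an indole or pyrrole to an iminium ion, with a phosphate beside both.

Read the structures slowly. In the reactants, C6 is double-bonded to the protonated N4 and carries a methyl group and a fluorophenyl ring. N4 sits on a pyrazole ring. In the pyrrole, C5 is a ring carbon next to C8, and C8 bears a methyl group. In the product, C6-C5 forms and N4-C6 falls to a single bond. C5-C8 becomes a single bond as well, while C8-N3 becomes double. The positive charge stands on N3 in the product.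

The forecaster reasoned that several things should raise the barrier. It thought the new quaternary centre at C6 would be costly. It argued that donation from the fluoroaryl ring and the pyrazole should temper the pull of C6. Tight pairing with the phosphate should temper it further, and the pyrrole would have to give up its intact ring. On the other side, the forecaster judged pyrroles to be strong carbon nucleophiles. Contact between the phosphate and N3 should increase the donor power of the ring. It also reasoned that charge would only move within the ion pair. The forecaster concluded with one figure for the barrier.

The forecaster expected the step to be uphill or roughly thermoneutral, because the product would lack the intact ring and the ion pair would lose some of its tight contact. That should make the transition state fairly late, with C6-C5 clearly stretched. The forecaster guessed one length for that bond.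

Both geometries and energies were produced by a neural network potential, OrbMol v2.

Gas-phase electronic energy is meant, counted from the minimum on the reactant side, where nothing else is named; in that minimum the molecules lie together as a single complex.

Take the height now. The computation gives a barrier that comes to 21.1 kcal/mol. The blind guess of 15.0 kcal/mol for the barrier lies 6.1 kcal/mol under the calculated value. Next comes a reaction energy of 13.5 kcal/mol between the two end minima, where the products remain together as an ion pair. The path was followed from a single initial conformer.

Now the bonds: the bond orders are of Wiberg's kind, by GFN2-xTB. The new bond carries a bond order of 0.37 for C6-C5 at the transition state. Beside it stand a bond order of 1.27 for N4-C6, a bond order of 1.24 for C5-C8 and a bond order of 1.40 for C8-N3.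

Last, your question about the length. The optimised structures have a C6-C5 distance of 1.61 Å at the product end of the path and C6-C5 at 2.12 Å in the transition state. The forecast of 2.10 Å for C6-C5 is 0.02 Å shorter than the calculated value. The potential was trained to match ωB97M-V/def2-TZVPD. To match DFT on steps of this kind, the energy of the saddle point was raised by four tenths of a kcal/mol.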